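Notes on one fork. The same two molecules start both paths, `C[N-:4][N+:9]#[C:5]C(F)(F)F` and `CS[C:1]#[C:2]C`, and what differs is which end meets which. One molecule has a methyl group on N4, N9 in the middle of the chain and the trifluoromethyl group on C5. The other has the methylthio group on C1 and a methyl group on C2. N4 and C5 each take one alkyne carbon, and a five-membered ring closes with N9 inside it. There are two ways to pair the ends.

The methylthio-bearing carbon at nitrogen path pairs C1 with N4: `C[N-:4][N+:9]#[C:5]C(F)(F)F.CS[C:1]#[C:2]C>>CS[c:1]1[n:4](C)[n:9][c:5](C(F)(F)F)[c:2]1C`. N4-C1 and C5-C2 are the new bonds, and the product is `CS[c:1]1[c:2](C)[c:5](C(F)(F)F)[n:9][n:4]1C`. In that ring C1 is bonded to N4, and C2 with its methyl group stands between C1 and C5.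

The methylthio-bearing carbon at carbon path pairs C1 with C5: `C[N-:4][N+:9]#[C:5]C(F)(F)F.CS[C:1]#[C:2]C>>CS[c:1]1[c:5](C(F)(F)F)[n:9][n:4](C)[c:2]1C`. Here C5-C1 and N4-C2 are the new bonds, and the product is `CS[c:1]1[c:5](C(F)(F)F)[n:9][n:4](C)[c:2]1C`. In that ring C1 stands between C5 and C2, and C2 with its methyl group is bonded to N4. Each path makes two bonds and breaks none as drawn.

A convention for the rest of these notes: charges are IAO charges and bond orders are Wiberg bond orders in the IAO basis, at B3LYP-D3(BJ)/def2-SVP. Open questions: at each transition state, how far have the two new bonds come? How high is each barrier from the shared start? Does either path stand apart from the other?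

Both transition states have the reacting atoms in a ring of five atoms. Take the pairing of C1 with N4. C5-C2 has made 17% of its change in bond order at the transition state of the methylthio-bearing carbon at nitrogen path, and N4-C1 has made 13% of its change in bond order. Now the pairing of C1 with C5. C5-C1 has made 16% of its change in bond order at the transition state of the methylthio-bearing carbon at carbon path, and N4-C2 has made 14% of its change in bond order.

On to the heights, with one convention for all of them: unless something else is named, an energy here is an electronic energy at ωB97M-V/def2-TZVP on geometries from B3LYP-D3(BJ)/def2-SVP in the gas phase, and a barrier is counted from the separated molecules. Side by side, the barrier in electronic energy above the separated molecules at ωB97M-V/def2-TZVP//B3LYP-D3(BJ)/def2-SVP in the gas phase on the methylthio-bearing carbon at nitrogen path, 9.8 kcal/mol, and that on the methylthio-bearing carbon at carbon path, 8.9 kcal/mol, are about the same. For the verdict, the barrier in electronic energy above the separated molecules at ωB97M-V/def2-TZVP//B3LYP-D3(BJ)/def2-SVP in the gas phase of the methylthio-bearing carbon at carbon path and that of the methylthio-bearing carbon at nitrogen path lie 0.9 kcal/mol apart, which counts as about the same. The methylthio-bearing carbon at carbon path and the methylthio-bearing carbon at nitrogen path lie too close to name a winner.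

What do the two transition states look like next to each other? For the two ends of the three-atom chain, the two paths are about the same in the charge on C5 and the charge on N4, all at the transition state. The alkyne carbons carry -0.24 e on C1 at the transition state of the methylthio-bearing carbon at nitrogen path and -0.04 e on C2. The other pairing has -0.24 e on C1 at the transition state of the methylthio-bearing carbon at carbon path and -0.05 e on C2.

Is one new bond in front of its partner at either saddle point? C5-C2 and N4-C1 are about equally far along at the transition state of the methylthio-bearing carbon at nitrogen path. Likewise, at the transition state of the methylthio-bearing carbon at carbon path, C5-C1 and N4-C2 are about equally far along. And where along the way does the saddle point sit? The transition state is early in both paths.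

Now the two ring products. The reaction energy in electronic energy between the separate, relaxed molecules of the two sides at ωB97M-V/def2-TZVP//B3LYP-D3(BJ)/def2-SVP in the gas phase on the methylthio-bearing carbon at nitrogen path, -116.7 kcal/mol, and that on the methylthio-bearing carbon at carbon path, -117.2 kcal/mol, are about the same. One more pair of barriers for these notes: the barrier in electronic energy above the separated molecules at B3LYP-D3(BJ)/def2-SVP in the gas phase on the methylthio-bearing carbon at nitrogen path, 3.7 kcal/mol, and that on the methylthio-bearing carbon at carbon path, 4.6 kcal/mol, are about the same.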